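In `COC[C@@H]1C[C@@H:9]2[N:5]=[N:7][C@@:6]1(C)[N:1]=[N:3]2>>COC[C@@H]1C[CH:9]=[N:5][N:7]=[C:6]1C.[N:3]#[N:1]`, two bonds must break, C6-N1 and N3-C9, and none forms. Four further bonds change order as drawn: C6-N7 rises to a double bond, C9-N5 rises to a double bond, N1-N3 rises to a triple bond and N5-N7 drops to a single bond. The reactant `COC[C@@H]1C[C@@H:9]2[N:5]=[N:7][C@@:6]1(C)[N:1]=[N:3]2` is a bicycle with C6 and C9 as its bridgeheads. Three bridges of two atoms each join them: N1 and N3, N5 and N7, and a carbon bridge made of a methylene group on C9 and a ring carbon on C6 that bears the methoxymethyl group. Each nitrogen bridge is a double bond as drawn, and any two bridges with the bridgeheads make a ring of six atoms. Two of the bridges consist of nitrogen alone, and the reaction as drawn takes out one of them: N1 and N3 leave as `[N:3]#[N:1]`, while N5 and N7 stay in the ring. The count of bonds at each atom closes. C6 loses N1 as a neighbour and gains a second bond to N7, so it still has four bonds, the others going to the methyl group and the ring carbon. C9 loses N3 and gains a second bond to N5, and it keeps its hydrogen and the methylene group. N5 and N7 each still have three bonds, now a double bond to a carbon and a single bond to each other. The product `COC[C@@H]1C[CH:9]=[N:5][N:7]=[C:6]1C` is a single ring of six atoms: C9, N5, N7, C6, the ring carbon with the methoxymethyl group and the methylene group. That ring carbon is a stereocentre, and none of its bonds changes; C6 and C9, stereocentres as drawn in the reactant, are doubly bonded carbons in the product. How high is the climb from the bicycle to the saddle point on the way to these two products?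

Energies are electronic, at B3LYP-D3(BJ)/def2-SVP; the barrier is counted from the minimum at the reactant end of the path; each number in a solvent rests on single points at the gas-phase geometries and is set against the gas phase; 0.5 kcal/mol or less counts as about the same. The calculation finds a barrier of 9.5 kcal/mol in the gas phase for this loss of N1 and N3. The two breaking bonds start from C6, which bears the methyl group, and from C9, which bears a hydrogen. In the conductor-like model acetonitrile leaves the barrier unchanged to the tenth of a kcal/mol and toluene raises it by 0.1 kcal/mol: both count as about the same as in the gas phase. In SMD acetonitrile raises the barrier by 0.4 kcal/mol and toluene raises it by 0.4 kcal/mol: both count as about the same as in the gas phase. Which of the two continuum models is used, the conductor-like one or SMD, moves the barrier by no more than 0.5 kcal/mol for either solvent. Charges are IAO charges. The labelled atoms as drawn are the bridgehead carbons C6 and C9 and the ring nitrogens N1, N3, N5 and N7, and the bonds that change at them are C6-N1, N3-C9, C6-N7, C9-N5, N1-N3 and N5-N7. The labelled atoms bear about as much charge, whatever its sign, at the transition state as at the reactant end of the path. Of every 100 steps computed alike whose labelled atoms bear about as much charge, signs aside, at the transition state, acetonitrile in the conductor-like model lowers the barrier in 51, leaves it about the same in 33 and raises it in 16: this step is one of the 33 with about the same barrier; in SMD acetonitrile leaves this step's barrier about the same.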